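Furan, `[cH:2]1[cH:1][cH:3]o[cH:9]1`, is a five-membered ring of four carbons and one oxygen. The two carbons next to the oxygen, C3 and C9, each carry one hydrogen and no substituent, and they are the reacting ends of the diene. As drawn, the ring holds two carbon-carbon double bonds, C3-C1 and C2-C9, joined through C1-C2. The second partner, `O=[N+]([O-])/[CH:6]=[CH:8]/C1CC1`, is a trans alkene with C6 and C8 as its two carbons. C6 bears the nitro group, and C8 bears the cyclopropyl group, a three-membered carbon ring. Each of these two carbons also keeps one hydrogen.

The labelled reaction is `o1[cH:3][cH:1][cH:2][cH:9]1.O=[N+]([O-])/[CH:6]=[CH:8]/C1CC1>>O=[N+]([O-])[C@H:6]1[C@@H:3]2O[C@@H:9]([CH:2]=[CH:1]2)[C@@H:8]1C1CC1`. C3-C6 and C9-C8 are the two new bonds, and they join the partners. In the same step C6-C8, C3-C1 and C2-C9 each drop to a single bond, while C1-C2 rises to a double bond. The reacting atoms C3, C1, C2, C9, C8 and C6 form a ring of six atoms at the transition state. In the product a six-membered carbon ring carries the oxygen as a bridge between C3 and C9, with the nitro group still on C6 and the cyclopropyl group still on C8.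

Both paths make and change exactly these bonds, and they go by two names. The endo path leads to `O=[N+]([O-])[C@@H:6]1[C@@H:8](C2CC2)[C@@H:9]2[CH:2]=[CH:1][C@H:3]1O2` and the exo path leads to `O=[N+]([O-])[C@H:6]1[C@H:8](C2CC2)[C@@H:9]2[CH:2]=[CH:1][C@H:3]1O2`. The two products share their connectivity and differ in configuration at C6 and C8.

The forecaster reasoned that one of the two trans groups would have to take the endo position on either path. It reasoned that the nitro group in that position would enjoy a mild attraction to the furan ring. The cyclopropyl group in that position was thought to lie over the diene with no benefit. The forecaster expected that the endo path would have the lower barrier. The forecaster argued that the oxygen bridge would leave the endo pocket tight, and that the gain would stay limited. The two barriers should therefore lie close together.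

The level is ωB97M-V/def2-TZVP//B3LYP-D3(BJ)/def2-SVP in the gas phase and the energies are given in electronic energy, unless something else is named; a barrier is counted from the separated molecules. On the ordering of the two paths, the blind forecast that the endo path would have the lower barrier holds: the barrier in electronic energy above the separated molecules at ωB97M-V/def2-TZVP//B3LYP-D3(BJ)/def2-SVP in the gas phase on the exo path, 20.4 kcal/mol, is higher than that on the endo path, 18.7 kcal/mol. The blind forecast of 1.0 kcal/mol for the gap by which the endo path would lie below the other, both barriers taken in electronic energy above the separated molecules at ωB97M-V/def2-TZVP//B3LYP-D3(BJ)/def2-SVP in the gas phase, came out 0.7 kcal/mol too small, which counts as a hit.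

The transition states behind these barriers come next. Each holds the ring of six atoms named above, and C3-C6 and C9-C8 are the two bonds to watch there. For the description of these bonds, the bond orders are of Wiberg's kind, in the IAO basis and the charges are IAO charges, at B3LYP-D3(BJ)/def2-SVP. The transition state is central in both paths. C9-C8 is further along than C3-C6 at the endo transition state. Turning to the exo path, at the exo transition state, C9-C8 is further along than C3-C6.

With both paths traced to their saddle points, the two can be set side by side. The barrier in electronic energy above the separated molecules at ωB97M-V/def2-TZVP//B3LYP-D3(BJ)/def2-SVP in the gas phase of the endo path lies 1.7 kcal/mol below that of the exo path, and the endo path is favoured over the exo path, of the paths computed.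

What differs between the two transition states? The synchronicity at the endo transition state, 0.74, is smaller than that at the exo transition state, 0.80. For the progress of the new bonds and for the four reacting carbons of the ring, the two paths are about the same in the mean share of their change in bond order that the two forming bonds have made, the charge on C3, the charge on C9, the charge on C6 and the charge on C8, all at the transition state. At the end of each path stands a bicyclic product, and the reaction energy in electronic energy between the separate, relaxed molecules of the two sides at ωB97M-V/def2-TZVP//B3LYP-D3(BJ)/def2-SVP in the gas phase on the exo path, -12.8 kcal/mol, and that on the endo path, -13.6 kcal/mol, are about the same. The two transition states allow one last comparison, in which the barrier in electronic energy above the separated molecules at B3LYP-D3(BJ)/def2-SVP in the gas phase on the exo path, 17.9 kcal/mol, is higher than that on the endo path, 15.7 kcal/mol.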